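Which bonds change in `CC(=O)c1ccc[c:5]([O:9]/[C:2](C)=[N:1]/C)c1>>CC(=O)c1ccc[c:5]([N:1](C)[C:2](C)=[O:9])c1`, and how high is its barrier?

C5-N1 has to form and C5-O9 has to break. As drawn, from left to right, this step is a Chapman rearrangement. Let us go through the drawing slowly. The reactant is an aryl imidate, and its reacting atoms run in a chain: C5, O9, C2, N1. C5 is a carbon of a benzene ring, and the two ring carbons beside it each bear a hydrogen. An acetyl group stands meta to C5 on that ring. O9 links C5 to C2, which carries a methyl group and a double bond to N1, and N1 bears a methyl group of its own. The product is an amide. Here N1 is bonded to three carbons: C5, C2 and the carbon of its methyl group. C2 bears its methyl group and O9, now a carbonyl oxygen. Between the two structures, O9-C2 rises to a double bond and C2-N1 drops to a single bond.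

Every structure stays as optimised in the gas phase; a solvent model changes the energy alone; barriers are heights above the reactant at its lowest located minimum; the barriers told here are electronic energies, all at B3LYP-D3(BJ)/def2-SVP. This step has a barrier of 40.7 kcal/mol in the gas phase and one of 36.7 kcal/mol in a conductor-like polarizable continuum model of acetonitrile: a change of -4.0 kcal/mol. Taking the 151 counted steps of the class together, the barrier shifts by a median of -2.1 kcal/mol, in eight of ten steps by -3.5 kcal/mol to -1.1 kcal/mol; this step belongs to those counted and lies below that span. If a further step of this class is in question, the barrier in the gas phase less 2.1 kcal/mol serves as the estimate of the one in the conductor-like model of acetonitrile, plus or minus 1.4 kcal/mol (so far does the span reach from its median); the margin tells how well the one medium's barrier can stand in for the other's, nothing on the continuum model's accuracy; the margin of this class is larger than half of its median shift (1.4 kcal/mol against 2.1 kcal/mol): in eight of ten counted steps the barrier shifts the same way, by -3.5 kcal/mol at one end and -1.1 kcal/mol at the other. On the present step 40.7 kcal/mol less 2.1 kcal/mol comes out at 38.6 kcal/mol; in the conductor-like model of acetonitrile the calculation finds 36.7 kcal/mol, a distance of 1.9 kcal/mol, outside the margin; with nothing taken off the gap would be 4.0 kcal/mol.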